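Start with the rings: you have a piperidine ring and a pair of benzene rings, joined by a chain and by a single bond. Here is the drawing: `COc1ccc(C(=O)/[CH:4]=[CH:9]/[N:5]2[CH2:3][CH2:1][CH:2]([c:8]3ccc(O)cc3)[CH2:7][CH2:6]2)c(O)c1`

N5 of the piperidine ring carries C9, and a double bond joins C9 to C4. C4 leads to a ketone on the first benzene ring, which also holds a hydroxyl group and a methoxy group. C2, across the ring from N5, carries the second benzene ring through C8, with a hydroxyl group at its far end. What moves? Follow the atoms C3-C1-C2-C7-C6-N5, and you have the whole moving part. The step is a piperidine ring moving out of its chair. Where does the aryl group begin? C8 on C2 is equatorial in the starting chair. And what are the end points of the path? The ring begins as a chair and finishes as a boat-like form. Energies and geometries stem from the neural network potential OrbMol v2. Before you read those results, follow a forecast made blind.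

The forecaster began from the familiar cost of taking a saturated ring out of its chair: the half-chair-like transition state eclipsed several ring bonds, and the twist form kept a smaller part of that torsional strain. N5 changed the picture a little in this reading, its lone pair delocalised through C9 and C4 into the distant carbonyl, leaving N5 nearly planar and the ring already somewhat flattened there. With less puckering to lose and softer torsions about the N5 bonds, the forecaster looked for a somewhat lower barrier and a slightly reduced penalty for the twist form. The conjugation was taken to survive the motion, as N5 could stay planar, though a little pyramidalisation or twisting might add some cost. The aryl group on C2 was judged able to take a pseudo-equatorial position on the way, avoiding severe cross-ring contact and adding only a small penalty. The remote phenol hydroxyl, the methoxy group and the internal hydrogen bond between the other hydroxyl and the carbonyl were counted as spectators, and contacts between the vinyl hydrogens and those on C3 and C6 were thought to change little.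

Now turn to the calculation. Gas-phase electronic energy is meant, counted from the starting form, if nothing else is said. What does the climb cost you? The path passes through a saddle point 6.4 kcal/mol above the start in electronic energy and carries a barrier of 6.4 kcal/mol in free energy at 298 K, low modes after Grimme. The path was traced from one starting conformer. How did the forecast fare? The guess for the barrier in electronic energy, 10.0 kcal/mol, ended up 3.6 kcal/mol too high. What does the ring do along the way? The ring's puckering amplitude goes from 0.55 Å in the chair to 0.60 Å in the transition state and to 0.74 Å in the boat-like form. At the transition state the twist about C9-N5 (zero when flat) comes to about 5°. The potential approximates ωB97M-V in def2-TZVPD. And where does the path end? The second minimum sits 3.5 kcal/mol above the first in electronic energy. In free energy at 298 K the end lies at 3.3 kcal/mol against the start. From there you face a barrier of 2.9 kcal/mol in electronic energy for the way back. The guess of 5.0 kcal/mol for end minus start in electronic energy was 1.5 kcal/mol too high. Other ways out of this chair, and the other chair, were not computed.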